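Start with what sits on the atoms that react. The azine `[cH:11]1[cH:5][n:4][n:1][cH:2][n:8]1` is a six-membered ring of three carbons and three nitrogens, and it carries no substituent at all: C2, C5 and C11 each bear one hydrogen, and N1, N4 and N8 bear nothing. C2 stands between two nitrogens, N1 and N8. C5 has one nitrogen beside it, N4, and one carbon, C11. The alkene `O=C(C1CC1)[CH:10]=[CH2:7]` is a vinyl ketone. Its end carbon C7 is a plain methylene end with two hydrogens. Its other carbon, C10, bears one hydrogen and the ketone group, and the carbonyl carbon of that group carries a cyclopropyl group. This three-membered ring stands one atom away from C10, and none of its bonds changes in the step as drawn.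

The whole change as drawn is `[cH:11]1[cH:5][n:4][n:1][cH:2][n:8]1.O=C(C1CC1)[CH:10]=[CH2:7]>>O=C(C1CC1)[C@H:10]1[C@@H:5]2[CH:11]=[N:8][C@@H:2]([N:1]=[N:4]2)[CH2:7]1`. The step drawn here, read from left to right, is a Diels-Alder reaction of an azine with an alkene.

Two bonds form. C5-C10 joins the alkene carbon bearing the ketone to the ring carbon beside N4. C2-C7 joins the methylene end to the ring carbon between the two nitrogens. C2 and C5 lie opposite each other in the azine ring, so the alkene spans the ring across those two atoms. All three ring nitrogens stay in the product, and nothing leaves in this step.

Around the old ring the bonding shifts. C5-N4 drops to a single bond, and so does N1-C2. C11-C5 drops to a single bond, and C2-N8 does too. N4-N1 rises to a double bond, and C11-N8 rises to a double bond. In the alkene, C10-C7 drops to a single bond.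

The product `O=C(C1CC1)[C@H:10]1[C@@H:5]2[CH:11]=[N:8][C@@H:2]([N:1]=[N:4]2)[CH2:7]1` is a bridged bicycle with C2 and C5 as its bridgeheads, each still holding its hydrogen. Three bridges of two atoms link them: N1 and N4, now an azo unit; N8 and C11, now an imine unit; and C7 and C10, now a saturated pair with the ketone group on C10.

How far have the two new bonds come at the saddle point?

At B3LYP-D3(BJ)/def2-SVP in the gas phase: electronic energies, counted from the complex of the two partners; a bond's progress is the share made of its change in Wiberg bond order between the path's two ends. 20.9 kcal/mol is the barrier, -6.6 kcal/mol the reaction energy. At the saddle point C5-C10 measures 2.19 Å (bond order 0.36) and C2-C7 measures 2.05 Å (bond order 0.45). On the mean the two forming bonds have come 43% of their way at the saddle point; the 210 steps of its class computed alike show a median of 42%, eight of ten between 39% and 44%: this step lies at the upper edge of that span. Of these steps the half with a reaction energy of -7.0 kcal/mol or under has its saddle points at a median of 41%, the other half at 43%: in this class the bonds have come less far at the saddle points of the more downhill steps; this step is of the less downhill half. Three classes, computed alike and ordered by their median reaction energies, each with that median and, behind it, the median of how far the bonds have come at its saddle points: 67 steps of the kind an allylboration of an aldehyde: -36.4 kcal/mol, 38%; 43 steps of the kind a 4 pi electrocyclic ring closure of a pentadienyl cation: -19.5 kcal/mol, 29%; this step's own class, 210 steps: -7.0 kcal/mol, 42%. For steps of this kind the more reliable ωB97M-V/def2-TZVP puts the reaction energy about 6 kcal/mol lower than B3LYP-D3(BJ)/def2-SVP does, which would make it about -13 kcal/mol for this step. At ωB97M-V/def2-TZVP the median reaction energy for this step's class would be about -13 kcal/mol in place of -7.0 kcal/mol.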